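Student: How high is the barrier in this step, and how close did a forecast from the structures alone come?

Tutor: Let us begin with what the forecaster could see, and what not. It had the structures, the bonds that change, the level, the medium and the question, and it had no number from the calculation. Here is the reaction as drawn: `C1C[N:2](Cc2[nH]c(c(c2)-c2ccncc2)-c2ccc(cc2)F)C1.Fc1ccc([CH2:3][Br:4])cc1>>c1cc(ccc1F)-c1c(cc([nH]1)C[N+:2]1([CH2:3]c2ccc(cc2)F)CCC1)-c1ccncc1.[Br-:4]`.

The drawing shows a displacement of halide from an alkyl halide by a tertiary amine.

In the substrate, N2 is a ring nitrogen joined to three carbons. C3 is the methylene carbon of the fluorobenzyl bromide, and it carries Br4. N2-C3 forms and C3-Br4 breaks. The product side holds a cation with a formal positive charge on N2, beside a bromide anion.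

The forecaster reasoned that two neutral reactants would become an ion pair. The barrier should be raised by the lack of anything around them to stabilise the growing charges. The forecaster thought that the benzylic carbon C3 would be open to attack. The ring beside C3 should stabilise a partly cationic carbon. Bromide should be a good leaving group, and the compact nitrogen N2 should expose its lone pair. The forecaster expected some attraction between the two reactants to be lost at the transition state. From these opposing pulls it guessed a single value for the barrier. The forecaster reasoned that the need to separate charge should stretch C3-Br4 well beyond its normal length. The benzylic centre should tolerate this, and N2-C3 should remain clearly longer than a finished bond.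

Now to the calculation. Behind the geometries and energies stands the neural network potential OrbMol v2. Gas-phase free energy (Grimme's treatment of low modes, at 298 K and 1 atm) is meant, measured from the partners' complex, if nothing else is said.

For the height of the step, the calculation gives a 23.1 kcal/mol barrier. The blind guess of 19.0 kcal/mol for the barrier lies 4.1 kcal/mol under the calculated value. One starting conformer underlies the barrier.

Next comes the geometry. Wiberg bond orders and charges were taken from GFN2-xTB. The computed structure has N2-C3-Br4 at 153° at the saddle point. Its two changing bonds appear as N2-C3 with a bond order of 0.28 in the transition structure and C3-Br4 with a bond order of 0.51.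

Take the carbon-bromine bond. The reactant shows a C3-Br4 separation of 1.96 Å in the path's first minimum, and the saddle point shows C3-Br4 measuring 2.51 Å in the transition state. The guess of 2.55 Å for C3-Br4 is 0.04 Å longer than the calculated value.

Now the new bond between N2 and C3. The product has N2-C3 measuring 1.52 Å in the path's last minimum, and the saddle point has an N2-C3 separation of 2.07 Å at the transition state. The guess of 2.05 Å for N2-C3 is 0.02 Å shorter than the calculated value. The potential was fitted to ωB97M-V/def2-TZVPD.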